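`COC(=O)O[C@H]1C[C@@:3]2(C)[N:6]=[N:4][C@@H:7]1[N:1]=[N:2]2`

Which bonds among C3, N2, N1 and C7 have to be broken, and which have to be made, in `COC(=O)O[C@H]1C[C@@:3]2(C)[N:6]=[N:4][C@@H:7]1[N:1]=[N:2]2>>COC(=O)O[C@H]1C[C:3](C)=[N:6][N:4]=[CH:7]1.[N:1]#[N:2]`?

The step drawn here, read from left to right, is a retro-Diels-Alder loss of dinitrogen from the bicyclic adduct of an azine and an alkene.

What is the molecule on the left? It is a bicycle with two bridgehead carbons, C3 and C7, linked by three bridges of two atoms each. One bridge is the double-bonded nitrogen pair N6 and N4, and a second is the double-bonded nitrogen pair N1 and N2. The third holds two carbons: a methylene group on the side of C3 and, on the side of C7, a ring carbon with a hydrogen and a methyl carbonate group.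

What stands on the right? There are two molecules. One is dinitrogen, made of N1 and N2. The other is a monocycle of six ring atoms, four carbons and two adjacent nitrogens.

Which bonds change? C3-N2 and N1-C7 break, and no pair of atoms becomes newly bonded. N2-N1 rises to a triple bond. C3-N6 rises to a double bond, C7-N4 rises to a double bond, and N4-N6 drops to a single bond.

What sits at the reacting carbons? C3 carries a methyl group, and C7 carries one hydrogen.

All energies are electronic energies in the gas phase; the geometries come from B3LYP-D3(BJ)/def2-SVP and stay the same at both levels; each reaction energy is taken between the separate, relaxed molecules of the two sides.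

From M06-2X/def2-TZVP to ωB97M-V/def2-TZVP this step's reaction energy goes from -38.5 kcal/mol to -36.5 kcal/mol; the shift is +2.0 kcal/mol.

In this class, with 538 steps counted, the median shift is +2.1 kcal/mol, with eight of ten between +1.8 kcal/mol and +2.5 kcal/mol; this step, one of those counted, lies inside that span.

For a further step in this class, add 2.1 kcal/mol to the value at M06-2X/def2-TZVP, and the result estimates that step's reaction energy at ωB97M-V/def2-TZVP, usually to within 0.4 kcal/mol, as far as that span reaches from the median; what the margin covers is the shift's spread among the counted steps, not the error of either level.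

For this step the rule yields -38.5 kcal/mol plus 2.1 kcal/mol, that is -36.4 kcal/mol; the value computed at ωB97M-V/def2-TZVP is -36.5 kcal/mol, 0.1 kcal/mol away, inside the margin.

How often such an estimate holds was counted on some computed cases of the class; for further cases it may hold less often.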